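The groups on and next to the reacting atoms can be read from the reaction as drawn: `CC[C+]([CH:7]=[CH2:8])[C:4](F)=[CH2:9]>>CCC1=[C:4](F)[CH2:9][CH2:8][CH+:7]1`. The step drawn here, read from left to right, is a 4 pi electrocyclic ring closure of a pentadienyl cation.

The reactant is an open-chain cation with five carbons in a row: C8, C7, the formally positive carbon, C4 and C9. The formally positive carbon carries no label and stands at the middle of this chain, where it bears an ethyl group. On one side of it lies a vinyl group, in which C7 bears one hydrogen and is joined by a double bond to the methylene end C8. On the other side lies a fluorinated vinyl group, in which C4 bears the fluorine and is joined by a double bond to the methylene end C9. The fluorine and the ethyl group are thus attached to neighbouring carbons of the chain, and neither stands on a methylene end. C8 and C9 each carry two hydrogens and no other group.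

The two methylene ends are the atoms that become bonded: C8-C9 forms. C8-C7 drops to a single bond, and C4-C9 drops to a single bond. The product is a five-membered carbocycle made up of C4, C9, C8, C7 and the carbon bearing the ethyl group. Its new features are the C8-C9 bond, a double bond between C4 and the carbon bearing the ethyl group, and the formal positive charge on C7, which bears one hydrogen. C4 still bears the fluorine.

Electronic energies in the gas phase, barriers from the reactant at its lowest located minimum; both levels on geometries from B3LYP-D3(BJ)/def2-SVP. From B3LYP-D3(BJ)/def2-SVP to B3LYP-D3(BJ)/def2-TZVP this step's barrier goes from 9.1 kcal/mol to 9.0 kcal/mol: by -0.1 kcal/mol. In its class, 188 steps computed alike, the same change comes to 0.0 kcal/mol in the median and to between -0.8 kcal/mol and +0.4 kcal/mol in eight of ten: this step lies inside that span. Between B3LYP-D3(BJ)/def2-SVP and B3LYP-D3(BJ)/def2-TZVP the class's median move is small, 0.0 kcal/mol: on a next step of this class computed alike it is the allowance that counts: 0.8 kcal/mol around the barrier at B3LYP-D3(BJ)/def2-SVP with the median added, as in eight of ten or more of these steps. For this step the sum is 9.1 kcal/mol and the barrier at B3LYP-D3(BJ)/def2-TZVP 9.0 kcal/mol: 0.1 kcal/mol apart, within the allowance; without the median added the miss is 0.1 kcal/mol; this step is one of the 188 steps counted.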